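`C[C:9]1=[C:2](C(F)(F)F)[CH2:6][O:5][C:1](=O)[CH2:8]1>>C[C:9]([C:2](C(F)(F)F)=[CH2:6])=[CH2:8].O=[C:1]=[O:5]`

`N#Cc1ccc([C:9]2=[C:2](C(F)(F)F)[CH2:6][O:5][C:1](=O)[CH2:8]2)cc1>>N#Cc1ccc([C:9]([C:2](C(F)(F)F)=[CH2:6])=[CH2:8])cc1.O=[C:1]=[O:5]`

Taken from left to right as drawn, the one reaction is a retro-hetero-Diels-Alder loss of carbon dioxide from a 3,6-dihydro-2-pyranone to a diene and so is the other.

The methyl member and the 4-cyanophenyl member share one six-membered ring on the left-hand side, with one ring oxygen atom and one ring carbonyl group, and the same pair of outcomes on the right-hand side: an open-chain diene and a separate molecule of carbon dioxide. In the ring of each member, C1 is the carbonyl carbon, bonded to O5 and C8; O5 is bonded to the methylene carbon C6, C6 to C2, C2 by a double bond to C9, and C9 to the methylene carbon C8. C2 carries a trifluoromethyl group. In both members, C8-C1 and C6-O5 break, and the ring opens. C1 and O5 end up in the carbon dioxide, where O5-C1 rises to a double bond. In the carbon chain, C8-C9 rises to a double bond, C2-C6 rises to a double bond, and C9-C2 drops to a single bond. The one group that differs stands on C9: a methyl group in the methyl member, a 4-cyanophenyl group in the 4-cyanophenyl member. C9 is itself an atom whose bonds change, and the group is attached directly to it on each side: on the left to a ring carbon of the double bond to C2, on the right to an inner carbon of the diene. In the 4-cyanophenyl member, a benzene ring carbon makes that attachment, and the cyano group stands para to it.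

The reaction energies compared are electronic ones, for the gas phase; reaction energies are ranked with their signs, the more negative being the lower, and not ranked at 1.0 kcal/mol or less apart; either member's reaction energy is a difference between the separate, relaxed molecules of the two sides: right-hand side less left-hand side; the same structures, those optimised at B3LYP-D3(BJ)/def2-SVP, are used at both levels. At B3LYP-D3(BJ)/def2-SVP the methyl member shows a reaction energy of 3.2 kcal/mol, the 4-cyanophenyl member one of 2.4 kcal/mol, 0.8 kcal/mol from each other: no lower member is named. For the reaction energy at ωB97M-V/def2-TZVP the calculation returns 1.8 kcal/mol for the methyl member and 0.4 kcal/mol for the 4-cyanophenyl member; the 4-cyanophenyl member's reaction energy is the lower of the two, by 1.4 kcal/mol. The 4-cyanophenyl member's reaction energy less the methyl member's equals the energy of an exchange on paper, in which the 4-cyanophenyl member's reaction runs forwards and the methyl member's backwards. The methyl member's reaction energy shifts by -1.4 kcal/mol between B3LYP-D3(BJ)/def2-SVP and ωB97M-V/def2-TZVP; the 4-cyanophenyl member's shifts by -2.0 kcal/mol; with its sign, the difference is -0.8 kcal/mol before and -1.4 kcal/mol after the change, 0.6 kcal/mol apart. For this class the count runs over 387 pairs, which draw on 306 reactions: a reaction energy shifts by 1.3 kcal/mol in the median, a difference by 0.4 kcal/mol (sizes only); eight in ten differences change by 1.2 kcal/mol at most; for the 285 pairs that can be ranked at B3LYP-D3(BJ)/def2-SVP, the ranking at ωB97M-V/def2-TZVP is the same in 254, reversed in none and too close to call in 31; this pair was itself counted. For a pair of the class that was not counted, take the difference at ωB97M-V/def2-TZVP to be its value at B3LYP-D3(BJ)/def2-SVP: within 1.2 kcal/mol of that value eight times out of ten; the lower member stays the lower in 254 of 285 pairs that can be ranked; one reaction energy alone shifts by 1.3 kcal/mol in the median, at least double the 0.4 kcal/mol of a difference; the counts compare one setting with the other and give no verdict on either level. This pair's own difference changes by 0.6 kcal/mol between the two settings, within the rule's 1.2 kcal/mol; no ranking can be given at B3LYP-D3(BJ)/def2-SVP; at ωB97M-V/def2-TZVP the 4-cyanophenyl member is the lower.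

How often such an estimate holds was counted on some computed cases of the class; for further cases it may hold less often.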